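`CC(C)/[CH:9]=[S+:5]/[O-:1].O=C[CH:7]=[CH2:4]>>CC(C)[C@H:9]1[S:5][O:1][C@H:7](C=O)[CH2:4]1`

`CC(C)/[CH:9]=[S+:5]/[O-:1].FC(F)(F)[CH:7]=[CH2:4]>>CC(C)[C@@H:9]1[S:5][O:1][C@@H:7](C(F)(F)F)[CH2:4]1`

The two reactions shown share their class: either one, taken from left to right as drawn, is a 1,3-dipolar cycloaddition of a sulfine (a thiocarbonyl oxide) to an alkene.

Same in both: the sulfine on the left-hand side, with an isopropyl group on C9, C9 double-bonded to S5, and S5 carrying O1, formal plus on S5 and formal minus on O1. Also the same: the alkene's methylene end C4, double-bonded to C7. The left-hand side of the formyl member is that sulfine plus an alkene with a formyl group on C7. The left-hand side of the trifluoromethyl member is that sulfine plus an alkene with a trifluoromethyl group on C7. Each right-hand side is one molecule, a five-membered ring running C9, S5, O1, C7, C4 and back to C9. Two bonds are there that the left-hand side lacks: C9-C4 and O1-C7. Both formal charges are gone. C9-S5 drops to a single bond, and C4-C7 drops to a single bond. The one group changed from member to member sits on C7 on both sides, so directly on an atom whose bonds change. On the left, C7 is an alkene carbon. On the right, C7 is a ring carbon with O1 and C4 as its ring neighbours, and the group stands outside the ring.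

Either member's reaction energy is a difference between the separate, relaxed molecules of the two sides: right-hand side less left-hand side; gas phase and electronic energy are common to the four reaction energies; at neither level is a structure relaxed again: reactants and products stand as optimised at B3LYP-D3(BJ)/def2-SVP; lower means more negative or less positive, and a lower member is named only where the two differ by more than 1.0 kcal/mol.

Taken at M06-2X/def2-TZVP, the reaction energy is -35.5 kcal/mol in the formyl member's case and -37.5 kcal/mol in the trifluoromethyl member's, so that the trifluoromethyl member lies 2.0 kcal/mol lower.

At ωB97M-V/def2-TZVP, -34.8 kcal/mol is computed as the reaction energy of the formyl member, -36.3 kcal/mol as that of the trifluoromethyl member: the trifluoromethyl member is lower in reaction energy by 1.5 kcal/mol.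

The trifluoromethyl member's reaction energy less the formyl member's equals the energy of an exchange on paper, in which the trifluoromethyl member's reaction runs forwards and the formyl member's backwards.

Between M06-2X/def2-TZVP and ωB97M-V/def2-TZVP the shifts in reaction energy are +0.7 kcal/mol for the formyl member, +1.2 kcal/mol for the trifluoromethyl member; with its sign, the difference is -2.0 kcal/mol before and -1.5 kcal/mol after the change, 0.5 kcal/mol apart.

For this class the count runs over 480 pairs, which draw on 376 reactions: the median shift of a reaction energy is 0.6 kcal/mol in size, the median change of a difference 0.3 kcal/mol; eight in ten differences change by 0.7 kcal/mol or less; a lower member is named at M06-2X/def2-TZVP in 354 pairs; at ωB97M-V/def2-TZVP that member stays lower in 334, gives way in none, and the call is too close in 20; this pair was itself counted.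

In the case of one more pair from this class, the difference at ωB97M-V/def2-TZVP can be put equal to the one at M06-2X/def2-TZVP, a rule that is off by 0.7 kcal/mol or less eight times out of ten; the lower member stays the lower in 334 of 354 pairs that can be ranked; single reaction energies are shifted at least twice as much, 0.6 kcal/mol against 0.3 kcal/mol in the median; agreement between the two settings is counted; the accuracy of either level is a separate matter.

The rule, applied to this pair, misses by 0.5 kcal/mol, within the 0.7 kcal/mol allowed; and the trifluoromethyl member keeps the lower reaction energy from M06-2X/def2-TZVP to ωB97M-V/def2-TZVP.

How often such an estimate holds was counted on some computed cases of the class; for further cases it may hold less often.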